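In the reaction as drawn, `CC(C)(C)[c:8]1[n:7][n:3](C)[c:4](=O)[o:1]1>>CC(C)(C)[C:8]#[N+:7][N-:3]C.O=[C:4]=[O:1]`, a tert-butyl group stands on C8 and a methyl group on N3, while C4 carries a carbonyl oxygen. As drawn, from left to right, this step is a loss of carbon dioxide from a 1,3,4-oxadiazol-2(3H)-one to a nitrile imine. The reactant, `C[n:3]1[n:7][c:8](C(C)(C)C)[o:1][c:4]1=O`, is one five-membered ring made up of two neighbouring nitrogen atoms, two carbon atoms and one oxygen atom. Within that ring, C8 is bonded to N7 and O1, C4 is bonded to N3 and O1, and N7 is bonded to N3. Two bonds of the ring break, C8-O1 and N3-C4, and no new bond forms between atoms that were apart on the reactant side. The ring opens at these two places and divides into two molecules. One product is `O=[C:4]=[O:1]`, carbon dioxide, made up of C4, O1 and the carbonyl oxygen, with C4-O1 drawn as a double bond. The other is `C[N-:3][N+:7]#[C:8]C(C)(C)C`, the nitrile imine, an open chain in which C8-N7 is drawn as a triple bond. In that chain, C8 has N7 and the tert-butyl group as its neighbours, and N3 has N7 and the methyl group. N7 bears a formal positive charge and N3 a formal negative charge, whereas the reactant as drawn bears no formal charges. Both levels are run on one set of geometries, from B3LYP-D3(BJ)/def2-SVP; the energies are electronic, in the gas phase; each reaction energy is taken between the separate, relaxed molecules of the two sides. The reaction energy of this step is 46.4 kcal/mol at B3LYP/def2-SVP, 50.8 kcal/mol at B3LYP-D3(BJ)/def2-SVP; the shift is +4.4 kcal/mol. Over 111 counted steps of this class, the shift has a median of +4.6 kcal/mol, eight of ten from +3.9 kcal/mol to +5.1 kcal/mol; this step, one of those counted, lies inside that span. Given a further step of the class, add 4.6 kcal/mol to the value at B3LYP/def2-SVP, and the result estimates its reaction energy at B3LYP-D3(BJ)/def2-SVP, allowing 0.7 kcal/mol (how far the span above reaches from its median); the margin tells how well the one level can stand in for the other in this class, not how accurate either is. This step by the rule: 46.4 kcal/mol plus 4.6 kcal/mol comes to 51.0 kcal/mol, against 50.8 kcal/mol at B3LYP-D3(BJ)/def2-SVP; 0.2 kcal/mol apart, inside the margin.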